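Which way round does `CC(=O)C=[N+]=[N-]` add across `CC#Cc1ccccn1`, and what barrier does each orientation have?

Let us start with the drawings, before any energy comes in. In `CC(=O)[CH:3]=[N+:1]=[N-:4]` the carbon C3 carries an acetyl group and one hydrogen, and it is bonded to N1, which in turn is bonded to the terminal nitrogen N4. In `C[C:2]#[C:8]c1ccccn1` the triple bond joins two different carbons: C2 carries a methyl group, and C8 carries a pyridyl ring. The reacting ends of the first molecule are C3 and N4, and the reacting ends of the second are C2 and C8. Two ends can meet two ends in two ways, and that is the whole fork.

Path 1 is `CC(=O)[CH:3]=[N+:1]=[N-:4].C[C:2]#[C:8]c1ccccn1>>CC(=O)[C@H:3]1[N:1]=[N:4][C:8](c2ccccn2)=[C:2]1C`. Here C3-C2 forms and N4-C8 forms, placing the pyridyl ring on the carbon bonded to nitrogen. Path 2 is `CC(=O)[CH:3]=[N+:1]=[N-:4].C[C:2]#[C:8]c1ccccn1>>CC(=O)[C@H:3]1[N:1]=[N:4][C:2](C)=[C:8]1c1ccccn1`. Here C3-C8 forms and N4-C2 forms, placing the methyl group on the carbon bonded to nitrogen. Each product is a five-membered ring, and the two differ only in where those two groups stand.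

Now, what might one guess from the structures alone? The forecaster reasoned that C3 would be the nucleophilic end of the dipole and N4 the electrophilic end. It reasoned that the pyridyl ring would pull density from the triple bond and leave the larger unoccupied coefficient on C2. It argued that conjugation with the ring would be best kept with C8 bonded to nitrogen. It judged that the acetyl-bearing C3 would approach a methyl-bearing carbon more comfortably than a pyridyl-bearing one. The forecaster expected that path 1 would have the lower barrier.

Energies are given in electronic energy at ωB97M-V/def2-TZVP//B3LYP-D3(BJ)/def2-SVP in the gas phase and a barrier is counted from the separated molecules, unless something else is named. The blind forecast that path 1 would have the lower barrier does not hold: the barrier in electronic energy above the separated molecules at ωB97M-V/def2-TZVP//B3LYP-D3(BJ)/def2-SVP in the gas phase on path 1, 18.6 kcal/mol, and that on path 2, 18.0 kcal/mol, are about the same.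

Next, let us walk along each path to its transition state. Bond orders are Wiberg bond orders in the IAO basis and charges are IAO charges, at B3LYP-D3(BJ)/def2-SVP. In both transition states the reacting atoms form a ring of five atoms, and both are s-trans at the carbonyl group on C3. Along path 1, C3-C2 has covered 34% of the way to its product bond order at the transition state of path 1, while N4-C8 has covered 25% of the way to its product bond order. Along path 2, C3-C8 has covered 30% of the way to its product bond order at the transition state of path 2, while N4-C2 has covered 26% of the way to its product bond order. The transition state is early in both paths.

Set the two barriers side by side once more, as a pair. The barrier in electronic energy above the separated molecules at ωB97M-V/def2-TZVP//B3LYP-D3(BJ)/def2-SVP in the gas phase of path 2 and that of path 1 lie 0.6 kcal/mol apart, which counts as about the same. Path 2 and path 1 lie too close to name a winner.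

You may then ask what the two transition states look like on the atoms of the dipole. The charge on C3 at the transition state of path 1, -0.17 e, and that at the transition state of path 2, -0.16 e, are about the same. At the terminal nitrogen, the charge on N4 at the transition state of path 2, -0.09 e, is more negative than that at the transition state of path 1, -0.06 e.

Now the two products. The reaction energy in electronic energy between the separate, relaxed molecules of the two sides at ωB97M-V/def2-TZVP//B3LYP-D3(BJ)/def2-SVP in the gas phase on path 1, -51.9 kcal/mol, and that on path 2, -51.8 kcal/mol, are about the same.

One more pair of numbers is worth seeing, and you can judge for yourself how it compares with the pair above: the barrier in electronic energy above the separated molecules at B3LYP-D3(BJ)/def2-SVP in the gas phase on path 1, 14.7 kcal/mol, and that on path 2, 13.9 kcal/mol, are about the same.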